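How high is the barrier of this step, how long are the two forming bonds at its transition state, and where on the path does that transition state stand?

The forecaster could see the structures, the bonds that change, the level, the medium and what was asked, and every number of the calculation stayed hidden from it. As drawn, from left to right, this step is a 1,3-dipolar cycloaddition of a nitrile imine to an alkyne. Partner A is `[CH:1]#[N+:8][NH-:2]`, which bears C1, N2 and N8, and partner B is `[CH:3]#[C:9]c1cccs1`, which bears C3 and C9.

The drawn structures give the frame of the answer. Partner A is a chain of three heavy atoms, with N8 in the middle and C1 and N2 at its ends. Partner B carries a triple bond between C9 and C3. C3 is the terminal carbon with its hydrogen, and C9 bears the thiophene ring. Two bonds form, C1-C9 and N2-C3. These join the ends of the chain to the two alkyne carbons, so a ring of five atoms closes, made up of C1, N8, N2, C3 and C9. In the product the thiophene ring stays on C9, and N2, C1 and C3 each carry a hydrogen.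

The forecast began with the barrier. The forecaster reasoned that a reactive dipole would meet an alkyne of moderate reactivity here. The forecaster inferred from this a single figure for the barrier above the complex. The lengths came next. The forecaster expected both new bonds to form in one concerted event, with the two distances unequal. C1-C9 would join two conjugated atoms, one of them bearing the ring. N2-C3 would reach the free terminal carbon and should be the better electronic match. The forecaster concluded that N2-C3 should be the shorter of the two at the transition state. For the position on the path, the forecaster reasoned that the forming bonds would still be long. The new ring would be poorly developed at that point, and the whole step should release a great deal of energy. The forecaster judged that the transition state should be early.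

Now the calculation, beginning with the energy. Barriers are counted from the complex of the two partners; unless something else is named they are given in electronic energy, in the gas phase, at ωB97M-V/def2-TZVP//B3LYP-D3(BJ)/def2-SVP. The calculation arrives at a barrier in electronic energy above the complex of the two partners at ωB97M-V/def2-TZVP//B3LYP-D3(BJ)/def2-SVP in the gas phase that comes to 13.0 kcal/mol. The blind forecast of 12.0 kcal/mol for the barrier in electronic energy above the complex of the two partners at ωB97M-V/def2-TZVP//B3LYP-D3(BJ)/def2-SVP in the gas phase came out 1.0 kcal/mol too low, which counts as a hit. Past the transition state lies a reaction energy in electronic energy between the minima at the two ends of the path at ωB97M-V/def2-TZVP//B3LYP-D3(BJ)/def2-SVP in the gas phase that comes to -107.1 kcal/mol.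

The geometry of the two new contacts is the second part of the question. The optimised transition state has C1-C9 measuring 2.39 Å at the transition state. The forecast of 2.35 Å for C1-C9 came out 0.04 Å too short, which counts as a hit. On the other side of the ring stands N2-C3 measuring 2.32 Å. The forecast of 2.15 Å for N2-C3 came out 0.17 Å too short. For comparison, the product end of the path has C1-C9 measuring 1.43 Å at the product end of the path and N2-C3 measuring 1.36 Å.

The frontier orbitals of the two molecules come next. Partner A has the HOMO of partner A at -6.5 eV at B3LYP-D3(BJ)/def2-SVP and the LUMO of partner A at -0.7 eV at B3LYP-D3(BJ)/def2-SVP. Partner B has the HOMO of partner B at -6.3 eV at B3LYP-D3(BJ)/def2-SVP and the LUMO of partner B at -1.3 eV at B3LYP-D3(BJ)/def2-SVP. The gap from the HOMO of partner B to the LUMO of partner A at B3LYP-D3(BJ)/def2-SVP, 5.6 eV, is larger than the gap from the HOMO of partner A to the LUMO of partner B at B3LYP-D3(BJ)/def2-SVP, 5.3 eV.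

Charges are IAO charges and bond orders are Wiberg bond orders in the IAO basis, at B3LYP-D3(BJ)/def2-SVP. How much charge moves between the molecules on the way up? Partner A has given up 0.06 e of charge at the transition state, and partner B has taken up 0.06 e of charge at the transition state. At the ends of the chain, the path opens with a charge of -0.42 e on N2 at the reactant end of the path and arrives at a charge of -0.34 e on N2 at the transition state. The same two points give a charge of -0.21 e on C1 at the reactant end of the path and a charge of -0.15 e on C1 at the transition state.

The bond orders answer the third part. The new contacts show a bond order of 0.22 for C1-C9 and a bond order of 0.23 for N2-C3. The bonds already present in the two molecules stand at a bond order of 1.49 for N8-N2, a bond order of 2.14 for C1-N8 and a bond order of 2.53 for C9-C3. C1-C9 has covered 17% of the way to its product bond order, and N2-C3 has covered 18% of the way to its product bond order. On average the two forming bonds stand at 17% of their change in bond order. At the transition state, N2-C3 and C1-C9 are about equally far along, with a synchronicity of 0.99 at the transition state. Along the path the bonds change in one stage. That leaves the place of the saddle point on this path. The blind forecast that the transition state would be early holds: this is an early transition state.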